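Start with the bonds that form and break, and keep the drawing in front of you: `[Pd:6]<-1([Br:2])(<-[CH:4](C#N)=[CH2:1]1)([c:3]1ccccc1SC1C(O[C@H](CC=1O)c1c(cccc1C)C)=O)<-[C:5]1N(C(=C(C)N1C)C)C>>[Pd:6]1<-2(<-[c:3]3([CH2:1][C@H:4]1C#N)c(SC1=C(C[C@H](c4c(cccc4C)C)OC1=O)O)ccc[cH]32)([Br:2])<-[C:5]1N(C)C(=C(C)N1C)C`. As drawn, C3-C1 forms, Pd6-C1 breaks, C4-C1 drops from a double to a single bond and Pd6-C3 loosens. What kind of step is this? In kind, the step is an insertion of an alkene into a bond between palladium and an aryl carbon. You can read the partners off the drawing. C3 belongs to a benzene ring, and the carbon next to it carries a sulfur atom. That sulfur leads on to a six-membered lactone ring, where its carbon sits between the carbonyl carbon and a carbon bearing a hydroxy group. The ring carbon bonded to the ring oxygen bears a dimethylphenyl group. C4 and C1 are the alkene carbons: C4 carries the nitrile, and C1 is a methylene end. The origin of energies and geometries is a neural network potential named OrbMol v2.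

What sits on Pd6? The ligands of Pd6 at the start include a tetramethyl imidazolylidene carbene and bromide. The carbene ring is five-membered, with a methyl group on each nitrogen and on each of its two remaining carbons. Which ligand stands across from which? At the start C3 stands across Pd6 from Br2, at the end C4 from C5, and no rearranged form was computed. How does the alkene lie? At the start the alkene already lies in the plane of the other ligands, and the cost of turning it from an upright form is not counted. And what becomes of the aryl ring? At the end the ring that moved is held side-on by Pd6, through C3 and a neighbouring carbon, drawn as two arrows. In that end form C4 carries Pd6 and its nitrile, and C1 links C4 to C3.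

Now take the three points, beginning with the new bond. C3-C1 runs from 2.71 Å before the step to 1.97 Å at the saddle and to 1.52 Å after the step. What about the hold on the aryl carbon? Pd6-C3 runs from 2.02 Å before the step to 2.11 Å in the transition structure. And on the methylene end? At the saddle point Pd6-C1 reads 2.31 Å; it is 2.36 Å before the step and 2.78 Å after the step. Turn to the alkene carbons. C4-C1 is 1.36 Å before the step, 1.43 Å at the saddle point and 1.53 Å after the step. At the saddle point Pd6-C4 is 2.11 Å, after the step 2.06 Å. And the bystanders on the metal? Pd6-Br2 moves from 2.55 Å through 2.48 Å in the transition structure to 2.45 Å, and Pd6-C5 goes from 2.02 Å through 2.07 Å at the transition state to 2.10 Å.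

OrbMol v2 approximates ωB97M-V/def2-TZVPD, and a small network taught at this level on similar steps corrected the electronic energies. What does the climb cost? The measure is gas-phase electronic energy, from the starting form. You pay a barrier that comes to 11.6 kcal/mol. The path began from a single initial conformer. The step ends 15.6 kcal/mol below its start, and the account ends with 27.2 kcal/mol for the reverse step.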